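Start with what sits on the reacting carbons in the reaction as drawn: `c1coc(N2[CH2:6][CH:9]=[CH:8][CH2:4]2)c1>>c1coc(-n2[cH:6][cH:9][cH:8][cH:4]2)c1.[H][H]`. As drawn, from left to right, this step is a loss of dihydrogen from a five-membered ring (a 1,4-elimination across the ring). C6 and C4 are the two ring carbons bonded to the nitrogen, and each is a methylene carbon: C6 holds H6 and a second hydrogen, C4 holds H4 and a second hydrogen. Neither carries a carbon substituent. The one group near them stands on the nitrogen that joins them: a furan ring, attached through the furan carbon beside the furan oxygen. That nitrogen has no hydrogen and makes three bonds to carbon, to C6, to C4 and to the furan. On the other side, C6 is bonded to C9 and C4 is bonded to C8. C9 and C8 share the one double bond of the dihydropyrrole ring, and each of them holds one hydrogen. C6 and C4 carry the same groups, and so do C9 and C8. Counted round, the starting ring holds four carbons and one nitrogen. No atom on either side of the drawing bears a formal charge.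

Now the bookkeeping. One molecule goes in and two come out. Two bonds break, H6-C6 and C4-H4, and one bond forms, H6-H4. The two departing hydrogens start on different carbons, with the nitrogen between those carbons on one way round the ring and C9 and C8 on the other. They leave as dihydrogen, the second product, and C6 and C4 each keep one hydrogen. The ring bonds shift in the same step. Written with alternating bonds, the product shows this plainly: C6-C9 rises to a double bond, C8-C4 rises to a double bond, and C9-C8 drops to a single bond. What remains is a pyrrole ring, held on the furan through the same nitrogen. The furan atoms carry no labels, and the furan ring stands unchanged on both sides of the arrow. For a chemist reading this drawing, the whole change lies in the nitrogen ring and its two departing hydrogens. The three bonds to watch along the path are H6-H4, H6-C6 and C4-H4.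

Counted from the minimum at the reactant end of the path, the energies are electronic, at B3LYP-D3(BJ)/def2-SVP in the gas phase; how far a bond has come is measured by the share made of its change in Wiberg bond order from end to end of the path. The barrier comes to 52.8 kcal/mol, the reaction energy to +9.1 kcal/mol. At the saddle point H6-H4 measures 1.10 Å (bond order 0.40), H6-C6 measures 1.51 Å (bond order 0.48) and C4-H4 measures 1.50 Å (bond order 0.48). At the saddle point the three forming and breaking bonds have come 46% of their way on the mean; its class, 128 steps computed alike, has a median of 47%, with eight of ten from 45% to 55%: this step lies at the lower edge of that span, within a point of its end. Up to a reaction energy of +10.1 kcal/mol, their median, these steps make up the less uphill half, with saddle points at a median of 45%; the other half at 48%: in this class the bonds have come less far at the saddle points of the less uphill steps; this step is of the less uphill half. Three classes computed alike, in the order of their median reaction energies, each with that median and with the median of how far the bonds have come at its saddle points: 196 steps of the kind a retro-Diels-Alder loss of dinitrogen from the bicyclic adduct of an azine and an alkene: -35.2 kcal/mol, 39%; 43 steps of the kind a 4 pi electrocyclic ring closure of a pentadienyl cation: -19.5 kcal/mol, 29%; this step's own class, 128 steps: +10.1 kcal/mol, 47%. On a next step of this step's class allow for 8 points to either side of the class's median: eight of ten or more of its steps lie within that; less far the less uphill that next step is.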